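What has to be known before anything else? What sits on the reacting atoms, as drawn. Take the phenoxy member, `c1ccc(O/[CH:9]=[CH:2]/[CH:8]=[CH2:5])cc1.N#C[C:1]#[C:7]C#N>>N#C[C:1]1=[C:7](C#N)[C@@H:9](Oc2ccccc2)[CH:2]=[CH:8][CH2:5]1`. Its diene is the chain C5, C8, C2, C9: C5 is a bare methylene end, and C9 carries the phenoxy group through an oxygen. Its partner, `N#C[C:1]#[C:7]C#N`, is the same in all four members, with a cyano group on each carbon of the triple bond, C1 and C7.

Which bonds must change? Two bonds form, C5-C1 and C9-C7, and the reacting atoms make a ring of six atoms at the transition state. In the drawn product, C8-C2 rises to a double bond, C1-C7 drops to a double bond, C5-C8 drops to a single bond and C2-C9 drops to a single bond.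

What differs, then? The group on C9, and nothing else. The trimethylsiloxy member starts from `[CH2:5]=[CH:8]/[CH:2]=[CH:9]/O[Si](C)(C)C`, the tert-butyl member from `[CH2:5]=[CH:8]/[CH:2]=[CH:9]/C(C)(C)C` and the phenylsulfonyl member from `[CH2:5]=[CH:8]/[CH:2]=[CH:9]/S(=O)(=O)c1ccccc1`. Sorted by the atom bound to C9, the phenoxy and trimethylsiloxy members have an oxygen there, the tert-butyl member a carbon and the phenylsulfonyl member a sulfur. In every member the varying group stands on an atom that takes up a new bond.

What might a reader predict from these drawings alone? The forecaster reasoned that the two cyano groups made the partner strongly electron-poor. It reasoned that the barrier would depend mainly on how much electron density the group on C9 pushed into the diene. The forecaster argued that the trimethylsiloxy oxygen would give its lone pair freely to the diene. It thought that the phenoxy oxygen would share its lone pair with the benzene ring and that less would reach the diene. The tert-butyl group was thought to be only a weak donor. The forecaster judged that the phenylsulfonyl group would pull density out of the diene. It reasoned that the barriers would climb from the trimethylsiloxy member through the phenoxy and tert-butyl members to the phenylsulfonyl member.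

Before any number can count, it must be clear what kind of number it is. What follows is electronic energy at ωB97M-V/def2-TZVP on geometries from B3LYP-D3(BJ)/def2-SVP in the gas phase, with each barrier counted from the separated molecules, wherever nothing else is named.

As to the sequence of the four climbs, the blind forecast that the barriers would rise in the order the trimethylsiloxy member, the phenoxy member, the tert-butyl member and the phenylsulfonyl member holds: in rising order of the barrier in electronic energy above the separated molecules at ωB97M-V/def2-TZVP//B3LYP-D3(BJ)/def2-SVP in the gas phase: the trimethylsiloxy member, 10.8 kcal/mol; the phenoxy member, 13.7 kcal/mol; the tert-butyl member, 16.6 kcal/mol; the phenylsulfonyl member, 21.8 kcal/mol. Across the series this comes to a range of 11.0 kcal/mol between the lowest and the highest value of the barrier in electronic energy above the separated molecules at ωB97M-V/def2-TZVP//B3LYP-D3(BJ)/def2-SVP in the gas phase in the series. Is that spread tied to one method? The calculation also holds a range of 12.4 kcal/mol between the lowest and the highest value of the barrier in electronic energy above the separated molecules at B3LYP-D3(BJ)/def2-SVP in the gas phase in the series.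

What else changes from member to member? Start with the overall energy of the step. In rising order of the reaction energy in electronic energy between the separate, relaxed molecules of the two sides at ωB97M-V/def2-TZVP//B3LYP-D3(BJ)/def2-SVP in the gas phase: the phenylsulfonyl member, -71.5 kcal/mol; the tert-butyl member, -69.6 kcal/mol; the trimethylsiloxy member, -67.5 kcal/mol; the phenoxy member, -66.3 kcal/mol.

Does the reaction energy go along with the barrier here?

Among the four members, in five of the six pairs that differ in both, the lower barrier in electronic energy above the separated molecules at ωB97M-V/def2-TZVP//B3LYP-D3(BJ)/def2-SVP in the gas phase goes with the higher reaction energy between the separate, relaxed molecules of the two sides, in the other one with the lower.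

Next come the new bonds at the transition state. How long is C5-C1 in each member? In rising order of the length of C5-C1 at the transition state: the trimethylsiloxy member, 2.14 Å, and the phenoxy member, 2.16 Å, and the tert-butyl member, 2.16 Å, about the same; the phenylsulfonyl member, 2.21 Å. And the other new bond? In rising order of the length of C9-C7 at the transition state: the phenylsulfonyl member, 2.46 Å; the phenoxy member, 2.56 Å; the tert-butyl member, 2.60 Å; the trimethylsiloxy member, 2.64 Å.

Does the C9-C7 distance at the transition state go along with the barrier?

Among the four members, in five of the six pairs that differ in both, the lower barrier in electronic energy above the separated molecules at ωB97M-V/def2-TZVP//B3LYP-D3(BJ)/def2-SVP in the gas phase goes with the longer C9-C7 distance at the transition state, in the other one with the shorter.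

A separate measure is the progress of each new bond toward its bond order in the product. The bond orders are of Wiberg's kind, in the IAO basis, at B3LYP-D3(BJ)/def2-SVP.

How far has each bond come, member by member? C5-C1 has covered 33% of the way to its product bond order at the transition state of the phenoxy member, and C9-C7 has covered 16% of the way to its product bond order. For the next group on C9, C5-C1 has covered 34% of the way to its product bond order at the transition state of the trimethylsiloxy member, while C9-C7 has covered 13% of the way to its product bond order. With a carbon on C9, C5-C1 has covered 33% of the way to its product bond order at the transition state of the tert-butyl member, and C9-C7 has covered 19% of the way to its product bond order. With a sulfur there, C5-C1 has covered 31% of the way to its product bond order at the transition state of the phenylsulfonyl member, and C9-C7 has covered 22% of the way to its product bond order.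

The two oxygen members allow a direct statement on their two bonds. At the transition state of the phenoxy member, C9-C7 is less advanced than C5-C1. Likewise, at the transition state of the trimethylsiloxy member, C5-C1 is further along than C9-C7.

One question remains: where on the path does the saddle point sit? The transition state is early in all four members.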